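`FC(F)[CH2:9][OH:4].c1coc([CH:3]=[O:1])n1`

Right, the structures. On the left, C9 carries the difluoromethyl group, O4 and H9, and O4 carries H4. On the right, C3 is the carbonyl carbon, O1 is its oxygen, and C3 is bonded to a ring carbon. That ring has five atoms, one of them oxygen and one nitrogen. The ring carbon that holds the carbonyl group lies between the ring oxygen and the ring nitrogen. I write the reaction down: `FC(F)[CH2:9][OH:4].c1coc([CH:3]=[O:1])n1>>FC(F)[CH:9]=[O:4].c1coc([CH2:3][OH:1])n1`.

As drawn, from left to right, this step is an uncatalysed transfer of two hydrogens from an alcohol to a carbonyl group.

Now the bonds. H9 leaves C9 and ends on C3, so H9-C3 forms and H9-C9 breaks. H4 leaves O4 and ends on O1, so H4-O1 forms and O4-H4 breaks. That makes two bonds forming and two breaking. C9-O4 rises to a double bond. C3-O1 drops to a single bond. On the product side, the difluoromethyl group stays on C9, which is now a carbonyl carbon. C3 ends with O1 as a hydroxyl group, still on the ring. The ring itself is drawn alike on both sides. The carbon-fluorine bonds are too. What must change is settled, and I move on to the numbers.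

Here the level is B3LYP-D3(BJ)/def2-SVP in the gas phase, energies are told in electronic energy and a barrier is measured from the complex of the two partners, save where something else is named. The bond orders are of Wiberg's kind, in the IAO basis and the charges are IAO charges. The path runs in one stage.

I walk it from the alcohol end. I take H9 and H4 on their way across, with all four bonds in view. At 49% of the stretch of the path in which the bonds change, the electronic energy at B3LYP-D3(BJ)/def2-SVP in the gas phase is 31.8 kcal/mol above the complex of the two partners, with H9-C3 at 1.46 Å (bond order 0.31), H4-O1 at 1.23 Å (0.38), H9-C9 at 1.25 Å (0.60), O4-H4 at 1.16 Å (0.49).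

Where does the transition state lie? The transition state comes at 55% of the stretch of the path in which the bonds change. How high does it stand? The calculation gives a 33.9 kcal/mol barrier at B3LYP-D3(BJ)/def2-SVP in the gas phase, in electronic energy, above the complex of the two partners. Computed beside it is a 39.1 kcal/mol barrier at ωB97M-V/def2-TZVP//B3LYP-D3(BJ)/def2-SVP in the gas phase, in electronic energy, above the complex of the two partners.

How far have the four bonds come there? At the transition state the four forming and breaking bonds stand, on average, at 54% of their change in bond order; under 40% counts as early and over 60% as late, so it is central; the per cent of the stretch measures something else, the place on the way. Now H4, with H4-O1 and O4-H4. At the transition state, H4-O1 and O4-H4 are about equally far along. Now H9, with H9-C9 and H9-C3. At the transition state, H9-C9 and H9-C3 are about equally far along.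

Do the two forming bonds change together or one after the other? Along the path H4-O1 and H9-C3 change together.

Then I go on to H9-C9 and O4-H4, with H9-C3 and H4-O1 beside them. At 98% of the stretch of the path in which the bonds change, the electronic energy at B3LYP-D3(BJ)/def2-SVP in the gas phase is 19.3 kcal/mol above the complex of the two partners, with H9-C3 at 1.12 Å (bond order 0.85), H4-O1 at 0.98 Å (0.78), H9-C9 at 1.88 Å (0.06), O4-H4 at 1.70 Å (0.09). At 98% of that stretch the path is not yet at its end: the energy there lies 12.9 kcal/mol above the minimum at the product end of the path. The step as a whole comes out at a 6.4 kcal/mol reaction energy at B3LYP-D3(BJ)/def2-SVP in the gas phase, in electronic energy, between the minima at the two ends of the path.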